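In the reactant `CC(C)O[C:4](=[CH2:3])[CH2:9][O:8][C:6]#[N:7]`, C4 carries the isopropoxy group through its oxygen and a double bond to the terminal methylene carbon C3. The other neighbour of C4 is the methylene carbon C9, which bears O8, and O8 carries the cyano group, with C6 triple-bonded to N7. The step as drawn is `CC(C)O[C:4](=[CH2:3])[CH2:9][O:8][C:6]#[N:7]>>CC(C)O[C:4]([CH2:3][N:7]=[C:6]=[O:8])=[CH2:9]`. As drawn, from left to right, this step is a [3,3]-sigmatropic rearrangement of an allylic cyanate or thiocyanate to an isocyanate or isothiocyanate. N7-C3 forms and O8-C9 breaks. C4-C3 drops to a single bond, while C9-C4 and C6-O8 each rise to a double bond. The triple bond between N7 and C6 becomes a double bond. The six atoms N7, C6, O8, C9, C4 and C3 form the ring of the transition state.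

The forecaster reasoned that no intermediate was plausible, and it expected a single stage through one cyclic transition state. The forecaster argued that trading the carbon-oxygen single bond for a carbon-nitrogen bond and a cumulene should make the step clearly exothermic. Such a driving force should pull the transition state toward the reactant side, but the forecaster judged it central. The forecaster thought that the cyanate unit would be a reasonable leaving group and that N7 would be a modest nucleophile while still in the triple bond. The forecaster mistakenly held that the isopropoxy group on C4 should stabilise positive character on C4 and C9 as O8 departed (an allyl cation carries its charge on the end carbons, here C3 and C9, not on the middle carbon, C4), so it concluded that O8-C9 would loosen first and N7-C3 would close behind it. The forecaster expected the shift to be facile, and it thought the same group would trim the barrier further.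

From here on, unless the sentence names something else, read every energy as electronic energy at B3LYP-D3(BJ)/def2-SVP in the gas phase and every barrier as measured from the minimum at the reactant end of the path. By bond order is meant the Wiberg bond order in the IAO basis, by charge the IAO charge. The blind forecast that the path would run in one stage holds: the path has a single stage. For the pair N7-C3 and O8-C9, the point at 24% of the stretch of the path in which the bonds change has an electronic energy at B3LYP-D3(BJ)/def2-SVP in the gas phase of 16.9 kcal/mol above the minimum at the reactant end of the path, with 2.56 Å for N7-C3 (bond order 0.10), 1.90 Å for O8-C9 (0.49). Where does the transition state lie? The transition state is reached at 36% of the stretch of the path in which the bonds change. The blind forecast that the transition state would be central holds: the two forming and breaking bonds have made 41% of their change in bond order at the transition state, on average: by that measure (under 40% early, over 60% late) it is central; where it lies on the way, in per cent of the stretch, is another measure. Do the two bonds change together or one after the other? The blind forecast that O8-C9 would change before N7-C3 along the path holds: along the path N7-C3 lags behind O8-C9. O8-C9 reaches half of its change at 28% of the stretch of the path in which the bonds change, and N7-C3 reaches half of its change at 63% of that stretch. How high is the barrier? The calculation gives a barrier of 23.6 kcal/mol at ωB97M-V/def2-TZVP//B3LYP-D3(BJ)/def2-SVP in the gas phase, in electronic energy, above the minimum at the reactant end of the path. Beside it stands a barrier of 18.3 kcal/mol at B3LYP-D3(BJ)/def2-SVP in the gas phase, in electronic energy, above the minimum at the reactant end of the path. The blind forecast of 22.0 kcal/mol for the barrier in electronic energy above the minimum at the reactant end of the path at B3LYP-D3(BJ)/def2-SVP in the gas phase proved 3.7 kcal/mol too high. Beyond the transition state, for N7-C3 and O8-C9, the point at 97% of the stretch of the path in which the bonds change has an electronic energy at B3LYP-D3(BJ)/def2-SVP in the gas phase of 11.0 kcal/mol below the minimum at the reactant end of the path, with 1.53 Å for N7-C3 (bond order 0.88), 2.73 Å for O8-C9 (0.01). At 97% of that stretch the path is not yet at its end: the energy there lies 16.4 kcal/mol above the minimum at the product end of the path. The calculation finds a -27.4 kcal/mol reaction energy at B3LYP-D3(BJ)/def2-SVP in the gas phase, in electronic energy, between the minima at the two ends of the path.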